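`Cl[C:3]#[N+:5][O-:9].C/[CH:2]=[N:1]/c1ccc(Cl)cc1>>C[C@H:2]1[O:9][N:5]=[C:3](Cl)[N:1]1c1ccc(Cl)cc1`

`C=C[C:3]#[N+:5][O-:9].C/[CH:2]=[N:1]/c1ccc(Cl)cc1>>C=C[C:3]1=[N:5][O:9][C@H:2](C)[N:1]1c1ccc(Cl)cc1`

Each of the two reactions drawn here, read from left to right, is a 1,3-dipolar cycloaddition of a nitrile oxide to an imine.

One substituent separates the two structures: C3 of the nitrile oxide carries a chlorine atom in the chloro member and a vinyl group in the vinyl member. That substituent stands directly on an atom that gains a bond in the reaction. Everything else in the drawings is common to both. In the nitrile oxide, C3 is triply bonded to N5, and N5 is singly bonded to O9, with a formal positive charge on N5 and a formal negative charge on O9. The partner in both members is one imine: C2 is doubly bonded to N1, C2 bears a methyl group and a hydrogen, and N1 bears a phenyl ring with a chlorine atom para to the nitrogen. Two bonds form, C3-N1 and O9-C2. No bond is drawn as broken. N1-C2 drops to a single bond, and C3-N5, drawn triple in the nitrile oxide, is drawn double in the product. The formal charges on N5 and O9 are absent from the product. Each product is a five-membered ring of N1, C3, N5, O9 and C2. C3 keeps its substituent, and the carbon-carbon double bond of the vinyl group is drawn unchanged. C2 is a stereocentre in the ring, and N1 keeps its aryl ring.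

One set of geometries, from B3LYP-D3(BJ)/def2-SVP, serves both levels; for either member a barrier is the height above the separated molecules; a gap is called only where it is larger than 1.0 kcal/mol; all barriers here are electronic energies in the gas phase.

The barriers at M06-2X/def2-TZVP are 8.7 kcal/mol for the chloro member and 11.0 kcal/mol for the vinyl member: the chloro member has the lower one, by 2.3 kcal/mol.

At ωB97M-V/def2-TZVP, the chloro member has a barrier of 5.7 kcal/mol and the vinyl member one of 7.9 kcal/mol: the two lie 2.2 kcal/mol apart, and the chloro member has the lower barrier.

Between M06-2X/def2-TZVP and ωB97M-V/def2-TZVP the two barriers move by -3.0 kcal/mol (the chloro member) and -3.1 kcal/mol (the vinyl member): the gap (the vinyl member's barrier less the chloro member's) goes from +2.3 kcal/mol to +2.2 kcal/mol and so moves by 0.1 kcal/mol.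

Taking the counted pairs of the class together, 79 pairs of 66 reactions, by size, the median move is 2.6 kcal/mol for a barrier and 0.7 kcal/mol for a gap, and eight gaps of ten move by 1.0 kcal/mol or less; counted over the 63 pairs whose gap is called at M06-2X/def2-TZVP: the same order at ωB97M-V/def2-TZVP in 55, the other order in none, too close to call in 8; this pair is one of those counted.

With a further pair of the class in view, take the gap at M06-2X/def2-TZVP as the estimate of the gap at ωB97M-V/def2-TZVP, usually to within 1.0 kcal/mol; against a gap's 0.7 kcal/mol, a barrier's own median move is 2.6 kcal/mol: twice as much or more; these numbers are on the change of level alone, not on how true either level is.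

Here the gap moves by 0.1 kcal/mol and so lies within the 1.0 kcal/mol that eight of ten keep; and the order stands: the lower barrier is the chloro member's at M06-2X/def2-TZVP and at ωB97M-V/def2-TZVP.

How often such an estimate holds was counted on some computed cases of the class; for further cases it may hold less often.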